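`C/[N:8]=[N+:6](\C)[N-:2]C1CC1.FC(F)(F)[C:5]#[CH:9]>>C[N:8]1[N:6](C)[N:2](C2CC2)[C:5](C(F)(F)F)=[CH:9]1`

`C/[N:8]=[N+:6](\C)[N-:2]C1CC1.FC(F)[C:5]#[CH:9]>>C[N:8]1[N:6](C)[N:2](C2CC2)[C:5](C(F)F)=[CH:9]1`

The two reactions shown share their class: either one, taken from left to right as drawn, is a 1,3-dipolar cycloaddition of an azimine to an alkyne.

The single change between the two structures is one atom: the group on C5 of the trifluoromethyl member bears three fluorine atoms, and that of the difluoromethyl member bears two fluorine atoms and a hydrogen. In both members the left-hand side holds two molecules. One is the azimine, a chain of N8, N6 and N2 with a methyl group on N8, a methyl group on N6 and a cyclopropyl group on N2; N8 is double-bonded to N6, N6 bears the positive formal charge and N2 the negative one. The other is a terminal alkyne, with C5 triply bonded to C9 and a hydrogen on C9. The right-hand side holds one molecule, a five-membered ring of N8, N6, N2, C5 and C9 with no formal charges. Two bonds are new on that side, N8-C9 and N2-C5. N8-N6 drops to a single bond, and C9-C5, triple on the left, is a double bond in the ring. The changed group stands directly on C5, an atom whose bonds change: on the alkyne carbon on the left, on the ring carbon on the right. The atom that differs between the members sits on the group's own carbon, one bond further off.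

The four numbers rest on the structures optimised at B3LYP-D3(BJ)/def2-SVP; the four reaction energies are electronic energies, computed for the gas phase; lower means more negative or less positive, and a lower member is named only where the two differ by more than 1.0 kcal/mol; one definition serves both members: right-hand side less left-hand side, taken between the separate, relaxed molecules of the two sides. At M06-2X/def2-TZVP the reaction energy of the trifluoromethyl member is -72.1 kcal/mol and that of the difluoromethyl member -58.4 kcal/mol; the two differ by 13.7 kcal/mol, with the trifluoromethyl member the lower. The reaction energies at ωB97M-V/def2-TZVP are -74.5 kcal/mol (the trifluoromethyl member) and -60.7 kcal/mol (the difluoromethyl member): a difference of 13.8 kcal/mol, and the trifluoromethyl member lies lower. On paper, the difluoromethyl member's reaction forwards and the trifluoromethyl member's backwards add up to an exchange, whose energy is the difluoromethyl member's reaction energy less the trifluoromethyl member's. On going from M06-2X/def2-TZVP to ωB97M-V/def2-TZVP the reaction energy of the trifluoromethyl member shifts by -2.4 kcal/mol, the one of the difluoromethyl member by -2.3 kcal/mol; the difference between the two changes by 0.1 kcal/mol, from +13.7 kcal/mol to +13.8 kcal/mol. Within the class (570 counted pairs from 377 reactions), signs aside, the median is 2.8 kcal/mol for a reaction energy's shift and 0.3 kcal/mol for a difference's change, and 0.7 kcal/mol bounds the change in eight pairs out of ten; a lower member is named at M06-2X/def2-TZVP in 473 pairs; at ωB97M-V/def2-TZVP that member stays lower in 444, gives way in none, and the call is too close in 29; that count includes this pair. For a pair of the class that was not counted, carry the difference at M06-2X/def2-TZVP over unchanged; eight times out of ten the difference at ωB97M-V/def2-TZVP lies within 0.7 kcal/mol of that; in 444 of the 473 ranked pairs the lower member stays the same; for a single reaction energy the median shift is 2.8 kcal/mol, two times the difference's 0.3 kcal/mol or more; agreement between the two settings is counted; the accuracy of either level is a separate matter. The rule, applied to this pair, misses by 0.1 kcal/mol, within the 0.7 kcal/mol allowed; and the trifluoromethyl member keeps the lower reaction energy from M06-2X/def2-TZVP to ωB97M-V/def2-TZVP.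

How often such an estimate holds was counted on some computed cases of the class; for further cases it may hold less often.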